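Look at the two molecules as drawn, `CCOC(=O)[C:5]1=[CH:8][O:4][C@@H:9]1C` and `C[C@@H:9]1[O:4][CH:8]=[C:5]1c1ccc([N+](=O)[O-])cc1`. Each holds a four-membered ring with one oxygen in it. O4 is bonded to C8 and C9, C8 is double-bonded to C5, and C5 closes the ring to C9. C9 carries a methyl group in both members. What differs? Only the group on C5: ethoxycarbonyl in one member, 4-nitrophenyl in the other.

What must happen in the step? O4-C9 breaks and the ring opens. O4-C8 rises to a double bond, C5-C9 rises to a double bond, and C8-C5 drops to a single bond. You end at `C/[CH:9]=[C:5](/[CH:8]=[O:4])C(=O)OCC` and `C/[CH:9]=[C:5](/[CH:8]=[O:4])c1ccc([N+](=O)[O-])cc1`. Where does the changed group sit? On C5, an atom next to C9 that takes part in two of the bonds that change, though it stands off the breaking bond itself.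

What would you predict from the structures alone? The forecaster reasoned that the ester group on C5 would be conjugated with the ring double bond and would stabilise the closed reactant. It expected that stabilisation to be lost as the ring opened. It reasoned that an ester at the central allyl position would give little help at the transition state. The forecaster thought the aryl ring should stabilise the delocalized transition state more effectively than the closed reactant. The forecaster concluded that the 4-nitrophenyl member would have the lower barrier, and it guessed a size for the gap.

Energies are given in electronic energy at ωB97M-V/def2-TZVP//B3LYP-D3(BJ)/def2-SVP in the gas phase, unless something else is named, and a barrier is counted from the reactant at its lowest located minimum. The blind forecast that the 4-nitrophenyl member would have the lower barrier does not hold: the barrier in electronic energy above the reactant at its lowest located minimum at ωB97M-V/def2-TZVP//B3LYP-D3(BJ)/def2-SVP in the gas phase for the 4-nitrophenyl member, 26.1 kcal/mol, is higher than that for the ethoxycarbonyl member, 23.0 kcal/mol. How far apart do the two members sit? The barrier in electronic energy above the reactant at its lowest located minimum at ωB97M-V/def2-TZVP//B3LYP-D3(BJ)/def2-SVP in the gas phase of the 4-nitrophenyl member lies 3.1 kcal/mol above that of the ethoxycarbonyl member. The blind forecast of 2.5 kcal/mol for the gap by which the 4-nitrophenyl member would lie below the other, both barriers taken in electronic energy above the reactant at its lowest located minimum at ωB97M-V/def2-TZVP//B3LYP-D3(BJ)/def2-SVP in the gas phase, came out 5.6 kcal/mol too large.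

Now go to the two transition states. The bond to ask about is O4-C9, whose C9 end stands next to C5. O4-C9 at the transition state of the ethoxycarbonyl member, 2.02 Å, and that bond at the transition state of the 4-nitrophenyl member, 2.00 Å, are about the same. How far has each step come at its saddle point? A word on the scale first: the bond orders are of Wiberg's kind, in the IAO basis, at B3LYP-D3(BJ)/def2-SVP. The transition state is central in both members.

Where does each step end? The reaction energy in electronic energy between the separate, relaxed molecules of the two sides at ωB97M-V/def2-TZVP//B3LYP-D3(BJ)/def2-SVP in the gas phase for the ethoxycarbonyl member, -19.0 kcal/mol, is higher than that for the 4-nitrophenyl member, -21.4 kcal/mol. And the barriers from the method that built the geometries? The barrier in electronic energy above the reactant at its lowest located minimum at B3LYP-D3(BJ)/def2-SVP in the gas phase for the ethoxycarbonyl member, 19.8 kcal/mol, is lower than that for the 4-nitrophenyl member, 23.0 kcal/mol.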